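You begin with a benzene ring joined by a single bond to a second aromatic ring that holds nitrogen. In `Cc1ccc(NC(=O)CSc2n[n:1][c:7](-[c:5]3[c:2]([Cl:6])cc(Cl)c(F)[cH:3]3)[n:4]2N)c(C)c1`, case A, the partner is a triazole and the bond is C5-C7. In `CC1(NC(=O)c2cccc(C(=O)[NH:15]O)c2)CCN(c2c[n:14][c:8](-[c:17]3[cH:11]ccc(Cl)[c:12]3[Cl:9])[c:10]([NH2:16])n2)CC1`, case B, the partner is a pyrazine and the bond is C17-C8.

The step, each time, is a rotation about the bond linking two aromatic rings, by way of the flat form.

What is alike at the axis? Each benzene ring has a chlorine on one side of it, and each partner ring has an amino group on one side. What differs there? The amino group stands on a ring nitrogen in the triazole and on a ring carbon in the pyrazine.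

Both geometries and energies are those of a neural network potential, OrbMol v2.

Start with the triazole. What flanks its axis? Around C5-C7 of case A, N4 bears an amino group, N1 is bare, C2 bears a chlorine and C3 bears a hydrogen. Which atoms meet during the passage? In the flat form of case A C2 lines up with N1, and C3 with N4. The twist about C5-C7 of case A is about 55° in the starting form, 1° at the top of the barrier and about 40° in the final form. At the top of the barrier, where C2 of case A meets N1, Cl6···N1 is down to 2.89 Å.

What does the passage cost you? Energies are gas-phase electronic energy, measured from the starting form. You pay a climb of 3.4 kcal/mol to the saddle point for case A. A single starting conformer stands behind each barrier. And where does the path end? The end of case A lies at 0.6 kcal/mol against the start, which counts as level. The potential aims to copy ωB97M-V with def2-TZVPD.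

Now turn to the pyrazine and read it the same way. Of the four atoms beside the axis of case B, C10 bears an amino group, N14 is bare, C12 bears a chlorine and C11 bears a hydrogen. At the top of the barrier C12 of case B faces N14 and C11 faces C10. The twist about C17-C8 of case B is about 55° in the starting form, 2° at the top of the barrier and about 50° in the final form. The torsion angle C12-C17-C8-C10 of case B is -176° at the top of the barrier. At the top of the barrier, where C12 of case B meets N14, Cl9···N14 is down to 2.81 Å. On the edge where C11 of case B faces C10, the closest contact at the top of the barrier is H11···H16 at 1.86 Å. C17-C8 of case B goes from 1.49 Å in the starting form to 1.50 Å at the top of the barrier and to 1.49 Å in the final form. The angle C17-C8-C10 of case B reads 126° at the top of the barrier, against 123° in the starting form and 123° in the final form.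

Now watch H15, on the amide nitrogen that also bears a hydroxyl group, at the far end of the chain built on the piperidine. In the starting form the contact H15···N14 of case B is 2.0 Å, at the top of the barrier 2.4 Å, in the final form 4.2 Å.

What is the bill this time? You meet a saddle point 12.2 kcal/mol above the start for case B. And the other side of the top? The second minimum of case B sits 6.2 kcal/mol above the first. Note also a return barrier of case B of 6.0 kcal/mol. Each molecule has a single located transition state here, and others may exist.

Now set the cases side by side. Which climb costs you the greater amount? Case B has the higher barrier, 8.8 kcal/mol above that of case A. Look once again at the drawings: case A carries a sulfur-linked amide chain ending in a benzene ring with methyl groups, and case B carries its piperidine chain on the pyrazine. These molecules differ in more than the groups beside the axis.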